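The forecaster could see two drawn molecules, the product, and the list of bonds that change. It could see nothing of the calculation: no length, no energy, no bond order. The whole step is `Cl[C:5]1=[CH:8][CH:2]=[CH:7]C1.NC(=O)[CH:4]=[CH2:3]>>NC(=O)[C@@H:4]1[C@H:7]2C[C@:5](Cl)([CH:8]=[CH:2]2)[CH2:3]1`. To name the players, partner A is `Cl[C:5]1=[CH:8][CH:2]=[CH:7]C1`, which bears C2, C5, C7 and C8, and partner B is `[CH2:3]=[CH:4]C(N)=O`, which bears C3 and C4. Partner A is a five-membered ring with a chlorine on C5, and its four labelled carbons run C5, C8, C2, C7. Partner B carries a primary amide group on C4, while C3 is a plain methylene end. As drawn, C5-C3 forms and C7-C4 forms, and the product is a bicyclic frame with the chlorine at a bridgehead.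

From these structures the forecaster reasoned that both new bonds would close in a single cycloaddition. It thought that the amide group would pull electron density out of partner B, and that a carbon next to such a group should bond later than the free methylene end. C5-C3 was therefore expected to be the shorter of the two new bonds at the saddle point, and C7-C4 was expected to be the longer. The forecaster argued that the chlorine should stretch the bond at its own end somewhat, but that the ordering should stay the same. On the barrier, the forecaster judged that the amide carbon ends up away from the chlorine-bearing end, and that this should be a poor alignment of the two partners. It reasoned that the chlorine would also end up on a quaternary bridgehead, and that both points should make the climb steeper than for an unsubstituted ring. With both new bonds still long, the forecaster expected a saddle point close to the starting materials.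

Now to the calculation, geometry before energy. The reacting atoms close a ring of six in an endo arrangement, and the optimised saddle point shows C5-C3 measuring 2.12 Å at the transition state. On that distance, the forecast of 2.18 Å for C5-C3 was 0.06 Å too long, which counts as a hit. At the other end of the ring the structure has C7-C4 measuring 2.34 Å. The forecast of 2.32 Å for C7-C4 was 0.02 Å too short, which counts as a hit.

How far have the new bonds come? A word on terms: by bond order is meant the Wiberg bond order in the IAO basis, by charge the IAO charge, at B3LYP-D3(BJ)/def2-SVP. By that count, C5-C3 has made 43% of its change in bond order at the transition state, and C7-C4 has made 32% of its change in bond order. On average the two forming bonds stand at 37% of their change in bond order. As for where the saddle point lies on the path, the blind forecast that the transition state would be early holds: this is an early transition state.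

That leaves the height of the climb. The convention: energies are given in electronic energy at ωB97M-V/def2-TZVP//B3LYP-D3(BJ)/def2-SVP in the gas phase, unless something else is named, and a barrier is counted from the separated molecules. The cheap geometry level by itself gives a 7.9 kcal/mol barrier in electronic energy above the separated molecules at B3LYP-D3(BJ)/def2-SVP in the gas phase. The refined energy comes out as a 13.2 kcal/mol barrier in electronic energy above the separated molecules at ωB97M-V/def2-TZVP//B3LYP-D3(BJ)/def2-SVP in the gas phase. Against this figure, the blind forecast of 17.0 kcal/mol for the barrier in electronic energy above the separated molecules at ωB97M-V/def2-TZVP//B3LYP-D3(BJ)/def2-SVP in the gas phase was 3.8 kcal/mol too high.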